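Move one ring nitrogen and keep everything else: that is the whole difference between these two substrates. The 4-pyridyl member reacts as `c1cc([C@@H:4]([F:2])[CH2:1][SiH3:3])ccn1>>[F:2][SiH3:3].c1cc([CH:4]=[CH2:1])ccn1`, and the 2-pyridyl member as `c1ccc([C@H:4]([F:2])[CH2:1][SiH3:3])nc1>>[F:2][SiH3:3].c1ccc([CH:4]=[CH2:1])nc1`. Each ring has six atoms, one of them nitrogen. In the 4-pyridyl member the nitrogen sits across the ring from the carbon bonded to C4; in the 2-pyridyl member it sits right beside that carbon.

Now the chain. Silicon sits on C1, fluorine sits on C4, and C1 and C4 are bonded to each other. Si3-F2 forms, while Si3-C1 and C4-F2 break, and C1-C4 rises to a double bond. Each reaction gives the same small silicon fluoride, plus an alkene on the ring. The ring stands directly on C4, an atom that gives up a bond in this step. The nitrogen itself lies outside the reacting atoms, at a remove from the bonds that change.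

Two things are open for anyone planning to use these substrates. What does moving the nitrogen do to the barrier? And what does each transition state look like?

Energies are given in electronic energy at ωB97M-V/def2-TZVP//B3LYP-D3(BJ)/def2-SVP in the gas phase, unless something else is named, and a barrier is counted from the reactant at its lowest located minimum. On the barrier, from the 2-pyridyl member to the 4-pyridyl member the barrier in electronic energy above the reactant at its lowest located minimum at ωB97M-V/def2-TZVP//B3LYP-D3(BJ)/def2-SVP in the gas phase goes down by 1.4 kcal/mol, from 32.9 kcal/mol to 31.5 kcal/mol.

Now the transition states. By bond order is meant the Wiberg bond order in the IAO basis, by charge the IAO charge, at B3LYP-D3(BJ)/def2-SVP. The bond to ask about is C4-F2, on the very carbon that carries the ring. Its natural partner for comparison is Si3-C1, the other bond that breaks. Taking the 4-pyridyl member, at the transition state of the 4-pyridyl member, Si3-C1 is less advanced than C4-F2. Turning to the 2-pyridyl member, at the transition state of the 2-pyridyl member, Si3-C1 is less advanced than C4-F2.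

What about the new bond Si3-F2, and the charges on the reacting atoms? The two members are about the same in the share of its change in bond order that Si3-F2 has made, the share of its change in bond order that Si3-C1 has made, the share of its change in bond order that C4-F2 has made, the charge on Si3, the charge on C1, the charge on C4 and the charge on F2, all at the transition state. And where on the path does the saddle point sit? The transition state is central in both members.

Where does each reaction end up, once the two products have separated? The reaction energy in electronic energy between the separate, relaxed molecules of the two sides at ωB97M-V/def2-TZVP//B3LYP-D3(BJ)/def2-SVP in the gas phase for the 2-pyridyl member, -12.8 kcal/mol, is higher than that for the 4-pyridyl member, -15.0 kcal/mol.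

A final look at the barrier, with the method behind the optimised structures: the barrier in electronic energy above the reactant at its lowest located minimum at B3LYP-D3(BJ)/def2-SVP in the gas phase for the 4-pyridyl member, 33.5 kcal/mol, is lower than that for the 2-pyridyl member, 34.8 kcal/mol.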